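`CC(C)/[CH:3]=[S+:1]/[O-:7].CC(C)(C)[C:2]#[CH:8]>>CC(C)[C@H:3]1[S:1][O:7][CH:8]=[C:2]1C(C)(C)C` is the tert-butyl member, and `CC(C)/[CH:3]=[S+:1]/[O-:7].Fc1ccc([C:2]#[CH:8])cc1>>CC(C)[C@@H:3]1[S:1][O:7][CH:8]=[C:2]1c1ccc(F)cc1` is the 4-fluorophenyl member. The two reactions shown share their class: either one, taken from left to right as drawn, is a 1,3-dipolar cycloaddition of a sulfine (a thiocarbonyl oxide) to an alkyne.

One group is the single change between the two structures: the group on C2 is tert-butyl in the tert-butyl member and 4-fluorophenyl in the 4-fluorophenyl member. In both members the left-hand side holds two molecules. One is the same sulfine, with an isopropyl group on C3, a double bond C3-S1, and O7 on S1, drawn with a positive charge on S1 and a negative charge on O7. The other is a terminal alkyne, with a triple bond C2-C8 and a hydrogen on C8. The right-hand side is one molecule, a five-membered ring that runs C3, S1, O7, C8, C2 and back to C3. Two new bonds close that ring: C3-C2 forms, and O7-C8 forms. C3-S1 is a single bond on the right-hand side, C2-C8 is a double bond there, and the charges on S1 and O7 are gone. No pair of atoms bonded on the left-hand side is parted on the right-hand side. The changed group sits directly on C2, an atom whose bonds change: on an alkyne carbon on the left-hand side, and on the ring carbon that carries the new bond C3-C2 on the right-hand side. In the tert-butyl member its quaternary carbon is the attached atom. In the 4-fluorophenyl member a benzene ring carbon is attached, and the fluorine stands further off, on the ring position opposite that attachment.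

The level B3LYP-D3(BJ)/def2-SVP and the gas phase are common to the four reaction energies; one definition serves both members: right-hand side less left-hand side, taken between the separate, relaxed molecules of the two sides; lower means further towards the negative; at 1.0 kcal/mol or less apart, two reaction energies are too close to call; reactants and products keep the structures optimised at B3LYP-D3(BJ)/def2-SVP, where their harmonic frequencies are computed as well; in the free energies the temperature is 298.15 K and each molecule is an ideal gas at 1 atm; a product that is one molecule has less free motion than the two reactants had, and only the free energy counts that loss of entropy. For the reaction energy in electronic energy the calculation returns -62.8 kcal/mol for the tert-butyl member and -65.5 kcal/mol for the 4-fluorophenyl member; the difference comes to 2.7 kcal/mol, and the lower value belongs to the 4-fluorophenyl member. Taken in free energy, the reaction energy is -44.3 kcal/mol in the tert-butyl member's case and -47.7 kcal/mol in the 4-fluorophenyl member's: a difference of 3.4 kcal/mol, and the 4-fluorophenyl member lies lower. Subtracting the tert-butyl member's reaction energy from the 4-fluorophenyl member's gives the energy of a formal exchange: the 4-fluorophenyl member's reaction forwards, the tert-butyl member's backwards. The shifts from electronic energy to free energy are +18.5 kcal/mol (the tert-butyl member) and +17.8 kcal/mol (the 4-fluorophenyl member); that takes the difference from -2.7 kcal/mol to -3.4 kcal/mol: a change of 0.7 kcal/mol. From 461 reactions of this class 566 pairs were formed and counted: signs aside, the median is 17.2 kcal/mol for a reaction energy's shift and 0.6 kcal/mol for a difference's change, and 1.0 kcal/mol bounds the change in eight pairs out of ten; for the 435 pairs that can be ranked in electronic energy, the ranking in free energy is the same in 403, reversed in none and too close to call in 32; this pair was itself counted. For one more pair from the class, the difference in electronic energy is kept as the estimate in free energy, with 1.0 kcal/mol either way covering eight cases out of ten; of the 435 ranked pairs the ranking survives in 403; for a single reaction energy the median shift is 17.2 kcal/mol, two times the difference's 0.6 kcal/mol or more; the accuracy of the harmonic treatment is not what these counts test. This pair's own difference changes by 0.7 kcal/mol between the two settings, within the rule's 1.0 kcal/mol; the ranking is the same both times: the 4-fluorophenyl member lies lower in electronic energy and in free energy.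

How often such an estimate holds was counted on some computed cases of the class; for further cases it may hold less often.

The def2-SVP basis is too small for the bonds of oxidised sulfur. With the geometries unchanged, a better level, ωB97M-V/def2-TZVP, gives electronic reaction energies of -49.6 kcal/mol for the tert-butyl member and -52.1 kcal/mol for the 4-fluorophenyl member.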